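`CC(C)(C)[N:3]=[N+:5]=[N-:7].COC[CH:8]=[CH2:6]>>COC[C@H:8]1[N:7]=[N:5][N:3](C(C)(C)C)[CH2:6]1`

`Clc1ccc([N:3]=[N+:5]=[N-:7])cc1.COC[CH:8]=[CH2:6]>>COC[C@@H:8]1[N:7]=[N:5][N:3](c2ccc(Cl)cc2)[CH2:6]1`

As drawn, from left to right, either reaction is a 1,3-dipolar cycloaddition of an azide to an alkene.

What stays the same in both: the alkene, allyl methyl ether, and the three-nitrogen chain of the azide. The alkene is a terminal carbon-carbon double bond, with C6 as the methylene end and C8 as the inner carbon, and C8 carries a methoxymethyl group. The azide chain runs N3, N5, N7, with the substituent on N3, the formal plus charge on N5 and the formal minus charge on N7. In both reactions two bonds form, N3-C6 and N7-C8, and no bond breaks as drawn. N3-N5 drops to a single bond, and C6-C8 drops to a single bond. N5-N7 is drawn double on both sides.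

The one group that is changed is the substituent on N3. The tert-butyl member has a tert-butyl group there, a carbon bearing three methyl groups. The 4-chlorophenyl member has a benzene ring joined to N3 through one ring carbon, with chlorine at the para position of that ring. The changed group sits directly on N3, an atom of the new bond N3-C6.

Each product is a neutral triazoline, a five-membered ring of N3, N5, N7, C8 and C6. N3 carries the changed group, N5 and N7 share the double bond of the ring, C6 is a ring methylene, and C8 keeps the methoxymethyl group.

The energies at both levels rest on the geometries optimised at B3LYP-D3(BJ)/def2-SVP; either member's barrier starts from the separated molecules; at 1.0 kcal/mol or less a gap counts as too close to call; all barriers here are electronic energies in the gas phase.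

At B3LYP/def2-SVP the calculation gives 21.7 kcal/mol for the tert-butyl member and 20.5 kcal/mol for the 4-chlorophenyl member, a gap of 1.2 kcal/mol with the 4-chlorophenyl member as the lower.

The tert-butyl member comes to a barrier of 14.3 kcal/mol at B3LYP-D3(BJ)/def2-SVP, the 4-chlorophenyl member to one of 13.9 kcal/mol; at 0.4 kcal/mol apart the two are too close to call.

Between B3LYP/def2-SVP and B3LYP-D3(BJ)/def2-SVP the two barriers move by -7.4 kcal/mol (the tert-butyl member) and -6.6 kcal/mol (the 4-chlorophenyl member): the gap (the 4-chlorophenyl member's barrier less the tert-butyl member's) goes from -1.2 kcal/mol to -0.4 kcal/mol and so moves by 0.8 kcal/mol.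

Taking the counted pairs of the class together, 490 pairs of 505 reactions, 7.5 kcal/mol is the median size of a barrier's move and 0.6 kcal/mol that of a gap's; eight of ten gaps move by 1.3 kcal/mol or less; 267 of the pairs have a gap that is called at B3LYP/def2-SVP: at B3LYP-D3(BJ)/def2-SVP the order is kept in 218 of these, turned round in 1 and too close to call in 48; this pair is among those counted.

For a further pair of this class, what the gap is at B3LYP/def2-SVP serves as the estimate at B3LYP-D3(BJ)/def2-SVP, and eight of ten stay within 1.3 kcal/mol of that; the barriers themselves move at least twice as far: 7.5 kcal/mol in the median against 0.6 kcal/mol; what is counted is what the change of level does to a pair's gap, not the error of either level.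

With 0.8 kcal/mol, the move of this pair's gap lies within the allowance of 1.3 kcal/mol; the pair's order, called at B3LYP/def2-SVP, comes too close to call at B3LYP-D3(BJ)/def2-SVP.

How often such an estimate holds was counted on some computed cases of the class; for further cases it may hold less often.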